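`C/[N:9]=[N+:5](\C)[N-:4]c1ccccc1F.C[C:8]#[CH:1]>>C[N:9]1[N:5](C)[N:4](c2ccccc2F)[C:8](C)=[CH:1]1`

`C/[N:9]=[N+:5](\C)[N-:4]c1ccccc1.C[C:8]#[CH:1]>>C[N:9]1[N:5](C)[N:4](c2ccccc2)[C:8](C)=[CH:1]1`

As drawn, from left to right, either reaction is a 1,3-dipolar cycloaddition of an azimine to an alkyne.

The 2-fluorophenyl member and the phenyl member have the same alkyne, propyne, and the same chain of three nitrogens in the azimine. In propyne, the terminal carbon C1 bears a hydrogen and the internal carbon C8 bears a methyl group. In the azimine, N9 carries a methyl group and is double-bonded to N5; N5 carries a second methyl group and a formal positive charge; N4 carries a formal negative charge and an aryl ring. In both members two bonds form: N9-C1 joins one end of the chain to the terminal alkyne carbon, and N4-C8 joins the other end to the internal one. None of the drawn bonds breaks. N9-N5 drops to a single bond. C1-C8 is a triple bond in propyne and a double bond in the product. The two members differ in one group, the aryl ring on N4: a 2-fluorophenyl group in the one, a phenyl group in the other. This group sits directly on N4, an atom at which a new bond forms. The fluorine stands on the ring carbon next to the one bonded to N4, and the phenyl member has a hydrogen at that position. Each product is a neutral five-membered ring of the atoms N9, N5, N4, C8 and C1, and every substituent stays on the atom that bore it in the reactants.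

Electronic energy and the gas phase apply to every barrier here; both members' barriers are counted from the separated molecules; a gap is called only where it is larger than 1.0 kcal/mol; no structure is optimised anew for either level: the geometries are those of B3LYP-D3(BJ)/def2-SVP.

The 2-fluorophenyl member's barrier stands at 12.6 kcal/mol and the phenyl member's at 11.3 kcal/mol at B3LYP-D3(BJ)/def2-SVP: the phenyl member has the lower barrier, by 1.3 kcal/mol.

At B3LYP-D3(BJ)/def2-TZVP, the 2-fluorophenyl member has a barrier of 17.1 kcal/mol and the phenyl member one of 15.9 kcal/mol, a gap of 1.2 kcal/mol with the phenyl member as the lower.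

Set against B3LYP-D3(BJ)/def2-SVP, B3LYP-D3(BJ)/def2-TZVP moves the 2-fluorophenyl member's barrier by +4.5 kcal/mol and the phenyl member's by +4.6 kcal/mol; taken as the phenyl member's barrier less the 2-fluorophenyl member's, the gap is -1.3 kcal/mol at B3LYP-D3(BJ)/def2-SVP and -1.2 kcal/mol at B3LYP-D3(BJ)/def2-TZVP, a move of 0.1 kcal/mol.

Across 532 counted pairs of 359 reactions in this class, a gap moves by 0.6 kcal/mol in the median where a barrier moves by 5.1 kcal/mol (sizes alone), and by 1.4 kcal/mol or less in eight pairs of ten; counted over the 355 pairs whose gap is called at B3LYP-D3(BJ)/def2-SVP: the same order at B3LYP-D3(BJ)/def2-TZVP in 311, the other order in none, too close to call in 44; this pair is among those counted.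

Where a further pair of the class comes in, take the gap at B3LYP-D3(BJ)/def2-SVP as the estimate of the gap at B3LYP-D3(BJ)/def2-TZVP, usually to within 1.4 kcal/mol; a single barrier is another matter: its median move, 5.1 kcal/mol, is at least twice the gap's, 0.6 kcal/mol; these numbers leave aside how near either level comes to the truth.

This pair's gap moves by 0.1 kcal/mol, within the allowance of 1.4 kcal/mol; the pair's order holds: the phenyl member has the lower barrier at B3LYP-D3(BJ)/def2-SVP and at B3LYP-D3(BJ)/def2-TZVP.

How often such an estimate holds was counted on some computed cases of the class; for further cases it may hold less often.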